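`C/[N:6]=[N+:5](\C)[N-:7]C(=O)C(F)(F)F.c1coc([C:1]#[CH:2])n1`

One position varies in this series: the group on C1 of a terminal alkyne. Four groups are tried there, oxazol-2-yl in `[CH:2]#[C:1]c1ncco1`, 3-pyridyl in `[CH:2]#[C:1]c1cccnc1`, isopropyl in `[CH:2]#[C:1]C(C)C` and 2-pyridyl in `[CH:2]#[C:1]c1ccccn1`. C1 and C2 are the two alkyne carbons, and C2 carries the hydrogen. The other reactant stays the same throughout: `C/[N:6]=[N+:5](\C)[N-:7]C(=O)C(F)(F)F`, a chain of three nitrogens in the order N6, N5, N7. As drawn, N5 bears the formal positive charge and N7 the formal negative charge. N5 and N6 carry one methyl group each, and N7 carries the trifluoroacetyl group.

The reaction of the oxazol-2-yl member, `C/[N:6]=[N+:5](\C)[N-:7]C(=O)C(F)(F)F.c1coc([C:1]#[CH:2])n1>>C[N:6]1[N:5](C)[N:7](C(=O)C(F)(F)F)[CH:2]=[C:1]1c1ncco1`, stands for all four. N6 bonds to C1 and N7 bonds to C2. Two bonds form, N6-C1 and N7-C2, and no bond breaks. N6-N5 drops to a single bond, and C1-C2 drops from a triple to a double bond. The product ring, as drawn, has five atoms: C1, C2, N7, N5 and N6. In the oxazol-2-yl, 3-pyridyl and 2-pyridyl members the reacting atoms form a ring of five atoms at the transition state. The varied group stays on C1 throughout, as the products `CC(C)C1=CN(C(=O)C(F)(F)F)N(C)N1C` and `CN1C(c2ccccn2)=CN(C(=O)C(F)(F)F)N1C` show for two of the members.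

The difference between the members therefore stands directly on a reacting atom, and the drawn structures sort the groups. Three of them join C1 through a ring carbon, and one joins it through an open-chain carbon: isopropyl, whose attached carbon carries two methyl groups and a hydrogen and which contains no nitrogen. Among the ring groups, oxazol-2-yl is a five-membered ring, and the two pyridyl groups are six-membered rings. In oxazol-2-yl the ring carbon bonded to C1 also carries the ring nitrogen and the ring oxygen. In 2-pyridyl that carbon carries the ring nitrogen. In 3-pyridyl one ring carbon stands between that carbon and the nitrogen.

How high is the barrier for each group, and which other quantity changes along with it from member to member? Unless something else is named, an energy here is an electronic energy at ωB97M-V/def2-TZVP on geometries from B3LYP-D3(BJ)/def2-SVP in the gas phase, and a barrier is counted from the separated molecules. Taking oxazol-2-yl against 3-pyridyl, the calculation finds that the barrier in electronic energy above the separated molecules at ωB97M-V/def2-TZVP//B3LYP-D3(BJ)/def2-SVP in the gas phase for the 3-pyridyl member, 11.5 kcal/mol, is higher than that for the oxazol-2-yl member, 9.6 kcal/mol. Between the isopropyl chain and the 2-pyridyl ring, the computed result is that the barrier in electronic energy above the separated molecules at ωB97M-V/def2-TZVP//B3LYP-D3(BJ)/def2-SVP in the gas phase for the isopropyl member, 12.5 kcal/mol, is higher than that for the 2-pyridyl member, 8.9 kcal/mol. The four values lie within a range of 3.6 kcal/mol between the lowest and the highest value of the barrier in electronic energy above the separated molecules at ωB97M-V/def2-TZVP//B3LYP-D3(BJ)/def2-SVP in the gas phase in the series.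

The reaction energy is the quantity to look at next. As computed, in rising order of the reaction energy in electronic energy between the separate, relaxed molecules of the two sides at ωB97M-V/def2-TZVP//B3LYP-D3(BJ)/def2-SVP in the gas phase: the oxazol-2-yl member, -66.2 kcal/mol, and the 2-pyridyl member, -65.4 kcal/mol, about the same; the 3-pyridyl member, -62.1 kcal/mol, and the isopropyl member, -61.8 kcal/mol, about the same. Does the reaction energy go along with the barrier here?

Among the four members, in every pair that differs in both, the lower barrier in electronic energy above the separated molecules at ωB97M-V/def2-TZVP//B3LYP-D3(BJ)/def2-SVP in the gas phase goes with the lower reaction energy between the separate, relaxed molecules of the two sides.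

Next comes the saddle point itself. The bond orders are of Wiberg's kind, in the IAO basis, at B3LYP-D3(BJ)/def2-SVP. In the optimised structures, the transition state is early in all four members. How evenly do the two new bonds change from member to member? In the calculation, in rising order of the synchronicity at the transition state: the oxazol-2-yl member, 0.83, and the 3-pyridyl member, 0.84, and the 2-pyridyl member, 0.87, about the same; the isopropyl member, 0.98. On average the two forming bonds stand at 31% of their change in bond order at the transition state of the isopropyl member, and N6-C1 and N7-C2 are about equally far along at the transition state of the isopropyl member.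

How long are the two new bonds in these structures? For the bond to the carbon that carries the varied group, the calculation finds that, in rising order of the length of N6-C1 at the transition state: the isopropyl member, 2.15 Å; the 2-pyridyl member, 2.26 Å, and the 3-pyridyl member, 2.26 Å, about the same; the oxazol-2-yl member, 2.31 Å. Does the N6-C1 distance go along with the barrier here?

Among the four members, in every pair that differs in both, the lower barrier in electronic energy above the separated molecules at ωB97M-V/def2-TZVP//B3LYP-D3(BJ)/def2-SVP in the gas phase goes with the longer N6-C1 distance at the transition state; in one further pair the barrier differs though that distance does not.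

The other new bond is N7-C2, at the carbon that carries the hydrogen. The optimised structures have N7-C2 measuring 2.00 Å at the transition state of the oxazol-2-yl member and N7-C2 measuring 2.04 Å at the transition state of the 3-pyridyl member. The computed geometries also give N7-C2 measuring 2.15 Å at the transition state of the isopropyl member and N7-C2 measuring 2.03 Å at the transition state of the 2-pyridyl member. Does the N7-C2 distance go along with the barrier as well?

Among the four members, in every pair that differs in both, the lower barrier in electronic energy above the separated molecules at ωB97M-V/def2-TZVP//B3LYP-D3(BJ)/def2-SVP in the gas phase goes with the shorter N7-C2 distance at the transition state; in one further pair the barrier differs though that distance does not.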